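`C[N:1]1[C:3](=[O:2])[C:8](=O)[C:7](Cl)=[C:6]1c1c(F)c(F)c(F)c(F)c1F>>C/[N:1]=[C:6](\c1c(F)c(F)c(F)c(F)c1F)[C:7](Cl)=[C:8]=O.[C-:3]#[O+:2]`

`C[N:1]1[C:3](=[O:2])[C:8](=O)[C:7](Cl)=[C:6]1c1ccc(F)cc1>>C/[N:1]=[C:6](\c1ccc(F)cc1)[C:7](Cl)=[C:8]=O.[C-:3]#[O+:2]`

The two reactions shown share their class: either one, taken from left to right as drawn, is a loss of carbon monoxide from a pyrrole-2,3-dione to an imidoylketene.

The single change between the two structures is the group on C6, which is pentafluorophenyl in the pentafluorophenyl member and 4-fluorophenyl in the 4-fluorophenyl member. The pentafluorophenyl group carries fluorine on all five free ring positions; the 4-fluorophenyl group carries one fluorine, opposite the bond to C6, and hydrogen on the other four positions. Each left-hand side is one molecule, a ring of five atoms in the order N1, C3, C8, C7, C6, with a methyl group on N1, a carbonyl oxygen on each of C3 and C8, and a chlorine on C7. Each right-hand side is two molecules: an open-chain imidoylketene, in which C6 links N1 to C7 and C7 is bonded to C8, and carbon monoxide, made up of C3 and O2. In both members, N1-C3 and C3-C8 are gone on the right-hand side, and no pair of atoms is bonded there that is unbonded on the left. Among the bonds that remain, N1-C6 rises to a double bond, C8-C7 rises to a double bond, C7-C6 drops to a single bond, and C3-O2 rises to a triple bond. The changed group stands on C6 on both sides. C6 is itself an atom whose bonds change, and it is next to N1, one end of N1-C3.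

Two reaction energies within 1.0 kcal/mol of each other are too close to call; otherwise the more negative one is named as the lower; the reaction energies compared are electronic ones, from the single level B3LYP-D3(BJ)/def2-SVP; one definition serves both members: right-hand side less left-hand side, taken between the separate, relaxed molecules of the two sides; structures are not part of the comparison: reactants and products are the gas-phase ones in both media.

In the gas phase the pentafluorophenyl member shows a reaction energy of 43.8 kcal/mol, the 4-fluorophenyl member one of 46.8 kcal/mol: the pentafluorophenyl member is lower in reaction energy by 3.0 kcal/mol.

For the reaction energy in a conductor-like polarizable continuum model of acetonitrile the calculation returns 48.3 kcal/mol for the pentafluorophenyl member and 51.9 kcal/mol for the 4-fluorophenyl member; the two differ by 3.6 kcal/mol, with the pentafluorophenyl member the lower.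

Run the 4-fluorophenyl member's reaction forwards and the pentafluorophenyl member's backwards, on paper: the energy of that exchange is the 4-fluorophenyl member's reaction energy less the pentafluorophenyl member's.

The shifts from the gas phase to the conductor-like model of acetonitrile are +4.5 kcal/mol (the pentafluorophenyl member) and +5.1 kcal/mol (the 4-fluorophenyl member); the difference reads +3.0 kcal/mol in the gas phase and +3.6 kcal/mol in the conductor-like model of acetonitrile and so changes by 0.6 kcal/mol.

From 139 reactions of this class 202 pairs were formed and counted: by size, reaction energies shift by 4.5 kcal/mol in the median and differences change by 0.7 kcal/mol; eight in ten differences change by no more than 1.6 kcal/mol; 150 pairs can be ranked in the gas phase, and in the conductor-like model of acetonitrile the ranking is unchanged in 135, reversed in none and lost, as too close, in 15; this pair was itself counted.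

For one more pair from the class, the difference in the conductor-like model of acetonitrile can be put equal to the one in the gas phase, a rule that is off by 1.6 kcal/mol or less eight times out of ten; the ranking is kept in 135 of 150 ranked pairs; single reaction energies are shifted at least twice as much, 4.5 kcal/mol against 0.7 kcal/mol in the median; the 1.6 kcal/mol reflects how the differences scatter, not how accurate the continuum model is.

This pair's own difference changes by 0.6 kcal/mol between the two settings, within the rule's 1.6 kcal/mol; and the pentafluorophenyl member keeps the lower reaction energy from the gas phase to the conductor-like model of acetonitrile.

How often such an estimate holds was counted on some computed cases of the class; for further cases it may hold less often.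

With the geometries unchanged, a better level, ωB97M-V/def2-TZVP, gives gas-phase reaction energies of +33.5 kcal/mol for the pentafluorophenyl member and +36.3 kcal/mol for the 4-fluorophenyl member.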